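`CC[CH:1]=[N+:6]=[N-:5].c1ccc([C:2]#[CH:7])nc1`

Two bonds have to form on this board, C1-C7 and N5-C2, and we read them off `CC[CH:1]=[N+:6]=[N-:5].c1ccc([C:2]#[CH:7])nc1>>CC[C@H:1]1[N:6]=[N:5][C:2](c2ccccn2)=[CH:7]1`. Nothing is drawn as breaking outright: C1-N6 drops to a single bond and C7-C2 drops to a double bond. With C7 joined to C1 and N5 joined to C2, a ring of five atoms closes, running C1, N6, N5, C2, C7, and we arrive at `CC[C@@H]1C=C(c2ccccn2)N=N1`. The partner `CCC=[N+]=[N-]` is common to both reactions.

Now the one change. In one reaction the triple bond carries a 2-pyridyl group, `[CH:7]#[C:2]c1ccccn1`; in the other it carries a methyl group, `[CH:7]#[C:2]C`. Each group stands on C2, and C2 is itself an atom of a forming bond, N5-C2. We have a substituent placed directly on a reacting atom, and that leaves us some open questions. How high is the barrier in each member? How far has N5-C2 come at each transition state? Where does the charge sit, and where does the step end?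

We need a footing for the energies: what follows is electronic energy at ωB97M-V/def2-TZVP on geometries from B3LYP-D3(BJ)/def2-SVP in the gas phase, with each barrier counted from the separated molecules, wherever nothing else is named. In the calculation, going from the methyl member to the 2-pyridyl member lowers the barrier in electronic energy above the separated molecules at ωB97M-V/def2-TZVP//B3LYP-D3(BJ)/def2-SVP in the gas phase by 3.4 kcal/mol, from 15.3 kcal/mol to 11.9 kcal/mol.

Let us look at the two saddle points, and for those we fix our terms: bond orders are Wiberg bond orders in the IAO basis and charges are IAO charges, at B3LYP-D3(BJ)/def2-SVP. We take N5-C2 up now, the bond that touches the changed atom. In the optimised structures, N5-C2 stands at 21% of its change in bond order at the transition state of the methyl member, and N5-C2 stands at 16% of its change in bond order at the transition state of the 2-pyridyl member. How does that bond stand against its partner in the pyridyl case? Here, at the transition state of the 2-pyridyl member, N5-C2 is less advanced than C1-C7. Where do the two saddle points lie along the path? We find that the transition state is early in both members.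

Now the other forming bond and the neighbouring atoms: the two members are about the same in the share of its change in bond order that C1-C7 has made, the charge on C1 and the charge on C2, all at the transition state. What about the atoms that have yet to be looked at? At the nitrogen end of the new bond to C2, the charge on N5 at the transition state of the methyl member, -0.12 e, is more negative than that at the transition state of the 2-pyridyl member, -0.09 e. Over at the terminal carbon of the triple bond, the charge on C7 at the transition state of the methyl member, -0.26 e, is more negative than that at the transition state of the 2-pyridyl member, -0.22 e.

Where does the step end? On the product side, the reaction energy in electronic energy between the separate, relaxed molecules of the two sides at ωB97M-V/def2-TZVP//B3LYP-D3(BJ)/def2-SVP in the gas phase for the 2-pyridyl member, -63.5 kcal/mol, is lower than that for the methyl member, -58.9 kcal/mol.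

Our final entry on the board is a pair of barriers: the barrier in electronic energy above the separated molecules at B3LYP-D3(BJ)/def2-SVP in the gas phase for the 2-pyridyl member, 7.7 kcal/mol, is lower than that for the methyl member, 11.9 kcal/mol.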